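Notes on one step: `C[Si](C)(C)C/[N:9]=[C:5](\C)[N:1]=[N+:4]=[N-:8]>>C[Si](C)(C)C[n:9]1[c:5](C)[n:1][n:4][n:8]1`.

First off, the forecaster pictured N9 swinging onto N8 to close a ring.

As drawn, from left to right, this step is an azide-tetrazole ring closure.

Before the reasoning goes on, I read the drawing once more. In the reactant `C/[C:5]([N:1]=[N+:4]=[N-:8])=[N:9]\C[Si](C)(C)C`, N9 carries the trimethylsilylmethyl group through its methylene and is double-bonded to C5. C5 also carries a methyl group and a single bond to N1. The azide chain runs N1, N4, N8, with a formal plus on N4 and a formal minus on N8. The one bond that forms is N9-N8. The product `C[c:5]1[n:1][n:4][n:8][n:9]1C[Si](C)(C)C` has a five-membered ring, with the methyl group still on C5 and the trimethylsilylmethyl group still on N9.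

The forecaster reasoned that the trimethylsilylmethyl group would raise the energy of the lone pair on N9 and make the attack on N8 easier. It reasoned that the methyl group on C5 would help a little too. The forecaster assumed that the drawn arrangement of the N9 lone pair and N1 on the same side would cost little conformational effort. The forecaster expected the real price of the closure to lie in bending the linear azide and in rotating the imine lone pair into the plane of attack. That price should keep the barrier clear of zero, and the closure should still go at modest temperatures. The forecaster reasoned that gaining the tetrazole ring would make the step exothermic by a fair margin, so the transition state should lie early. With an early transition state the forming N9-N8 bond should still be long, and the azide should still be bent but distant from the ring geometry.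

Now the calculation, and geometry goes first. How long is the forming bond at the saddle point? The optimised structure has N9-N8 at 2.18 Å at the transition state. The forecast of 2.05 Å for N9-N8 was 0.13 Å too short, which counts as a hit. The closed ring then has N9-N8 at 1.35 Å at the product end of the path. The path has a single stage.

Next comes the height of the climb, and the convention needs fixing for it. Barriers are counted from the minimum at the reactant end of the path; unless something else is named they are given in electronic energy, in the gas phase, at ωB97M-V/def2-TZVP//B3LYP-D3(BJ)/def2-SVP. Continuum models come first, one solvent at a time. Going from the gas phase to a conductor-like polarizable continuum model of toluene at B3LYP-D3(BJ)/def2-SVP, in electronic energy, moves the barrier, counted from the reactant at its lowest located minimum, by 0.5 kcal/mol, which counts as about the same. Going from the gas phase to the SMD (solvation model based on density) continuum model of toluene at B3LYP-D3(BJ)/def2-SVP, in electronic energy, lowers the barrier, counted from the reactant at its lowest located minimum, by 1.1 kcal/mol. The second solvent gets the same two models. Going from the gas phase to a conductor-like polarizable continuum model of acetonitrile at B3LYP-D3(BJ)/def2-SVP, in electronic energy, moves the barrier, counted from the reactant at its lowest located minimum, by 1.0 kcal/mol, which counts as about the same. Going from the gas phase to the SMD (solvation model based on density) continuum model of acetonitrile at B3LYP-D3(BJ)/def2-SVP, in electronic energy, lowers the barrier, counted from the reactant at its lowest located minimum, by 1.7 kcal/mol.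

Now the barrier itself, one functional and basis set after another. The barrier in electronic energy above the minimum at the reactant end of the path in the gas phase, always with the saddle point and the minima on both sides as optimised at B3LYP-D3(BJ)/def2-SVP, comes to 13.4 kcal/mol at B3LYP-D3(BJ)/def2-SVP, 12.4 kcal/mol at B3LYP/6-31G(d), 15.5 kcal/mol at M06-2X/6-311+G(d,p), 14.6 kcal/mol at M06-2X/6-31G(d) and 13.7 kcal/mol at ωB97M-V/def2-TZVP. The blind forecast of 18.0 kcal/mol for the barrier in electronic energy above the minimum at the reactant end of the path at ωB97M-V/def2-TZVP//B3LYP-D3(BJ)/def2-SVP in the gas phase was 4.3 kcal/mol too high.

Over the whole step the calculation arrives at a reaction energy of -23.1 kcal/mol in electronic energy between the minima at the two ends of the path at ωB97M-V/def2-TZVP//B3LYP-D3(BJ)/def2-SVP in the gas phase.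

Back to the saddle point, this time for the electrons. By bond order is meant the Wiberg bond order in the IAO basis, by charge the IAO charge, at B3LYP-D3(BJ)/def2-SVP. Take the two atoms of the new bond. The nucleophilic end of the closure opens with a charge of -0.32 e on N9 at the reactant end of the path and comes to a charge of -0.25 e on N9 at the transition state. Its partner opens with a charge of -0.14 e on N8 at the reactant end of the path and comes to a charge of -0.09 e on N8 at the transition state.

How far have the bonds come? The saddle point has a bond order of 0.33 for N9-N8. Three of the other changing bonds stand at a bond order of 1.10 for C5-N1, a bond order of 1.74 for N9-C5 and a bond order of 2.19 for N4-N8. N9-N8 has made 24% of its change in bond order.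

Where on the path does this saddle point lie? The blind forecast that the transition state would be early holds: this is an early transition state.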